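Student: How far does the computed barrier of this cycloaddition depend on the level at which it is evaluated?

Tutor: Let us begin with the two molecules as they are drawn. The one partner is `Fc1ccc([C:2]#[N+:1][O-:5])cc1`. Its reacting atoms stand in a row, C2, N1 and O5; C2 carries the fluorophenyl ring, N1 has the formal positive charge, and O5, at the end of the row, has the formal negative charge. The other partner is `COC[CH:8]=[CH2:4]`. Here C4 is the unsubstituted methylene end of the alkene, and C8 bears the methoxymethyl group.

Now look at the product, `COC[C@@H:8]1[O:5][N:1]=[C:2](c2ccc(F)cc2)[CH2:4]1`. Two new bonds are drawn in it: C2-C4 forms and O5-C8 forms. The oxygen end of the row is thus joined to the substituted carbon of the alkene, and the carbon end to the methylene carbon. Along the way C2-N1 drops to a double bond and C4-C8 drops to a single bond. At the saddle point the reacting atoms form a ring of five atoms.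

The saddle point and the minima on both sides were optimised at B3LYP-D3(BJ)/def2-SVP in the gas phase, and every other level is a single point on those structures. This leaves us with your question in a sharper form. How high is the barrier at the level of the geometries? What does each of the other levels make of the same saddle point? And how much does each of them differ from the starting value?

Before any energy is named we need a convention: barriers are counted from the separated molecules; unless something else is named they are given in electronic energy, in the gas phase, at B3LYP-D3(BJ)/def2-SVP.

With that settled, here are the barriers; keeping the structures of the saddle point and of the minima on both sides as B3LYP-D3(BJ)/def2-SVP gave them, the barrier in electronic energy above the separated molecules in the gas phase is 8.3 kcal/mol at B3LYP-D3(BJ)/def2-SVP, 10.7 kcal/mol at B3LYP-D3(BJ)/def2-TZVP, 8.9 kcal/mol at PBE0-D3(BJ)/def2-SVP and 14.5 kcal/mol at ωB97X-D/def2-TZVP.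

The reaction energies deserve a paragraph of their own. For the level of the geometries the calculation finds a -46.1 kcal/mol reaction energy in electronic energy between the separate, relaxed molecules of the two sides at B3LYP-D3(BJ)/def2-SVP in the gas phase. With the other basis set it comes out as a -41.0 kcal/mol reaction energy in electronic energy between the separate, relaxed molecules of the two sides at B3LYP-D3(BJ)/def2-TZVP//B3LYP-D3(BJ)/def2-SVP in the gas phase. Next stands a -52.4 kcal/mol reaction energy in electronic energy between the separate, relaxed molecules of the two sides at PBE0-D3(BJ)/def2-SVP//B3LYP-D3(BJ)/def2-SVP in the gas phase. The remaining level yields a -47.4 kcal/mol reaction energy in electronic energy between the separate, relaxed molecules of the two sides at ωB97X-D/def2-TZVP//B3LYP-D3(BJ)/def2-SVP in the gas phase.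

Now the shifts of the barrier, in the same order of levels. To begin, in electronic energy in the gas phase, the change from B3LYP-D3(BJ)/def2-SVP to B3LYP-D3(BJ)/def2-TZVP//B3LYP-D3(BJ)/def2-SVP raises the barrier, counted from the separated molecules, by 2.4 kcal/mol. Then, in electronic energy in the gas phase, the change from B3LYP-D3(BJ)/def2-SVP to PBE0-D3(BJ)/def2-SVP//B3LYP-D3(BJ)/def2-SVP moves the barrier, counted from the separated molecules, by 0.6 kcal/mol, which counts as about the same. Finally, in electronic energy in the gas phase, the change from B3LYP-D3(BJ)/def2-SVP to ωB97X-D/def2-TZVP//B3LYP-D3(BJ)/def2-SVP raises the barrier, counted from the separated molecules, by 6.1 kcal/mol.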